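The methoxy member is drawn as `O=[N+]([O-])c1cccc(-[c:3]2[n:8][n:7][cH:9][n:1][n:10]2)c1.CO[C:2]#[CH:4]>>CO[C:2]1=[CH:4][C@@:3]2(c3cccc([N+](=O)[O-])c3)[N:8]=[N:7][C@@H:9]1[N:1]=[N:10]2`, and the methyl member as `O=[N+]([O-])c1cccc(-[c:3]2[n:8][n:7][cH:9][n:1][n:10]2)c1.C[C:2]#[CH:4]>>C[C:2]1=[CH:4][C@:3]2(c3cccc([N+](=O)[O-])c3)[N:8]=[N:7][C@H:9]1[N:1]=[N:10]2`.

The pair shown is made of two reactions of a single class: each time, from left to right as drawn, a Diels-Alder reaction of an azine with an alkyne.

The single change between the two reactions is the group on C2: a methoxy group, bound through its oxygen, in the methoxy member, and a methyl group in the methyl member. On the left-hand side of each reaction stand two molecules. One is a six-membered ring of the atoms C3, N8, N7, C9, N1 and N10, with a nitrophenyl group on C3 and a hydrogen on C9. The other is an alkyne, with a hydrogen on C4 and the varied group on C2. On the right-hand side of each reaction stands one molecule, a bicyclic cage with C3 and C9 as bridgeheads, joined by three bridges of two atoms each: C4 and C2, N8 and N7, N10 and N1. Two bonds form, C3-C4 and C9-C2, and the drawing shows no bond broken. The triple bond C4-C2 of the left-hand side is a double bond on the right-hand side. C3-N8, N7-C9, C3-N10 and N1-C9 are single bonds on the right-hand side, and N8-N7 and N10-N1 are double bonds there. In each member the varied group stands directly on C2: on the left-hand side on an alkyne carbon, on the right-hand side on an atom of the new bond C9-C2.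

A reaction energy is, for both members, the difference between the separate, relaxed molecules of the two sides, left-hand side subtracted from right-hand side; which member has the lower, that is the more negative, reaction energy is said only for differences above 1.0 kcal/mol; the structures of reactants and products were optimised once, in the gas phase, and both media use them; only the medium changes; the reaction energies stay electronic and at B3LYP-D3(BJ)/def2-SVP.

In the gas phase the reaction energy of the methoxy member is -44.5 kcal/mol and that of the methyl member -35.6 kcal/mol: a difference of 8.9 kcal/mol, and the methoxy member lies lower.

The methoxy member has a reaction energy of -42.6 kcal/mol in a conductor-like polarizable continuum model of toluene, the methyl member one of -33.9 kcal/mol; the two differ by 8.7 kcal/mol, with the methoxy member the lower.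

Run the methyl member's reaction forwards and the methoxy member's backwards, on paper: the energy of that exchange is the methyl member's reaction energy less the methoxy member's.

The step from the gas phase to the conductor-like model of toluene changes the reaction energy of the methoxy member by +1.9 kcal/mol and that of the methyl member by +1.7 kcal/mol; the difference reads +8.9 kcal/mol in the gas phase and +8.7 kcal/mol in the conductor-like model of toluene and so changes by 0.2 kcal/mol.

For 100 counted pairs from 84 reactions of the class, one reaction energy shifts by 1.9 kcal/mol and a pair's difference by 0.2 kcal/mol (median sizes); in eight pairs out of ten the difference changes by 0.4 kcal/mol at most; ranking is possible in the gas phase for 82 pairs: in the conductor-like model of toluene the ranking comes out the same in 78, opposite in none, too close to call in 4; the pairs counted for the class include this pair.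

For one more pair from the class, the difference in the gas phase serves as the estimate in the conductor-like model of toluene, to within 0.4 kcal/mol eight times out of ten; the lower member stays the lower in 78 of 82 pairs that can be ranked; single reaction energies are shifted at least twice as much, 1.9 kcal/mol against 0.2 kcal/mol in the median; whether the continuum model is right in itself, these counts do not say.

Held against that rule, this pair's difference changes by 0.2 kcal/mol, within the rule's 0.4 kcal/mol; the methoxy member stays the lower member, in the gas phase and in the conductor-like model of toluene.

How often such an estimate holds was counted on some computed cases of the class; for further cases it may hold less often.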